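Two small molecules meet here. The diene `Br[C:8]([CH:5]=[CH2:6])=[CH2:9]` carries its bromine atom on the inner carbon C8, which is bonded to the methylene end C9. The other inner carbon, C5, bears hydrogen and is bonded to the second methylene end, C6. The dienophile `C/[CH:1]=[CH:3]/C=O` has a methyl group on C1 and a formyl group on C3, drawn trans across the C1-C3 double bond.

The two diene ends can meet the two alkene carbons in two ways. In the meta pairing, C6 joins C1 and C9 joins C3: `Br[C:8]([CH:5]=[CH2:6])=[CH2:9].C/[CH:1]=[CH:3]/C=O>>C[C@H:1]1[CH2:6][CH:5]=[C:8](Br)[CH2:9][C@@H:3]1C=O`. In the para pairing, C6 joins C3 and C9 joins C1: `Br[C:8]([CH:5]=[CH2:6])=[CH2:9].C/[CH:1]=[CH:3]/C=O>>C[C@@H:1]1[CH2:9][C:8](Br)=[CH:5][CH2:6][C@H:3]1C=O`. The names can be read off the drawn rings: in the meta products one carbon, C9, separates C8 from C3, and in the para products two carbons, C6 and C5, separate them. Each pairing comes in an endo and an exo form, named by the formyl group: endo when it points towards the diene's two inner carbons, exo when it points away from them. In every member two new carbon-carbon bonds form, C5-C8 rises to a double bond, C6-C5 drops to a single bond, C8-C9 drops to a single bond and C1-C3 drops to a single bond.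

From the structures alone, one would expect the formyl group to make C1 the most electron-poor alkene carbon. The forecaster reasoned that bromine would donate weakly through its lone pairs and make C9 the most nucleophilic diene terminus. The forecaster argued that C9-C1 should be the matched pairing, and that the meta mode would be less well stabilized. The forecaster thought that the endo arrangement would gain from an interaction between the carbonyl and the diene. It thought that the methyl group would be forced toward the diene in the exo arrangement. The forecaster expected that the endo-exo difference would be smaller than the regiochemical one. The forecaster expected that endo would lie below exo within each regiochemistry, and that para would lie below meta overall.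

Unless something else is named, an energy here is an electronic energy at ωB97M-V/def2-TZVP on geometries from B3LYP-D3(BJ)/def2-SVP in the gas phase and a barrier is counted from the separated molecules. On the four barriers, the blind forecast that the barriers would rise in the order the endo para path, the exo para path, the endo meta path and the exo meta path stays open: the calculation does not settle it: in rising order of the barrier in electronic energy above the separated molecules at ωB97M-V/def2-TZVP//B3LYP-D3(BJ)/def2-SVP in the gas phase: the exo para path, 18.6 kcal/mol, and the exo meta path, 19.2 kcal/mol, and the endo para path, 19.5 kcal/mol, and the endo meta path, 19.6 kcal/mol, about the same.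

The geometries of the four saddle points come next, and the bond orders are of Wiberg's kind, in the IAO basis, at B3LYP-D3(BJ)/def2-SVP. Take the meta pairing, with C6-C1 at 2.09 Å and C9-C3 at 2.47 Å at the transition state of the endo meta path. In bond order, C6-C1 has made 45% of its change in bond order, and C9-C3 has made 26% of its change in bond order. Its exo partner has C6-C1 at 2.09 Å and C9-C3 at 2.45 Å at the transition state of the exo meta path. Here, C6-C1 has made 44% of its change in bond order, and C9-C3 has made 28% of its change in bond order. The para pairing has C6-C3 at 2.52 Å and C9-C1 at 2.06 Å at the transition state of the exo para path. By bond order, C6-C3 has made 25% of its change in bond order, and C9-C1 has made 47% of its change in bond order. Its endo partner shows C6-C3 at 2.52 Å and C9-C1 at 2.08 Å at the transition state of the endo para path. There, C6-C3 has made 24% of its change in bond order, and C9-C1 has made 46% of its change in bond order.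

Set side by side, the barrier in electronic energy above the separated molecules at ωB97M-V/def2-TZVP//B3LYP-D3(BJ)/def2-SVP in the gas phase of the exo meta path and that of the exo para path lie 0.6 kcal/mol apart, which counts as about the same. The exo para path and the exo meta path lie too close to name a winner. Among the para forms, the barrier in electronic energy above the separated molecules at ωB97M-V/def2-TZVP//B3LYP-D3(BJ)/def2-SVP in the gas phase of the endo para path and that of the exo para path lie 0.9 kcal/mol apart, which counts as about the same. The whole series has a range of 1.0 kcal/mol between the lowest and the highest value of the barrier in electronic energy above the separated molecules at ωB97M-V/def2-TZVP//B3LYP-D3(BJ)/def2-SVP in the gas phase in the series.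

Now the two new bonds within each pairing. For the para pairing, at the transition state of the exo para path, C9-C1 is further along than C6-C3, and C9-C1 is further along than C6-C3 at the transition state of the endo para path. For the meta pairing, at the transition state of the exo meta path, C9-C3 is less advanced than C6-C1, and at the transition state of the endo meta path, C9-C3 is less advanced than C6-C1. As for the position along the path, the transition state is early in all four paths.

Now the products. In rising order of the reaction energy in electronic energy between the separate, relaxed molecules of the two sides at ωB97M-V/def2-TZVP//B3LYP-D3(BJ)/def2-SVP in the gas phase: the endo para path, -44.0 kcal/mol, and the exo para path, -44.0 kcal/mol, and the endo meta path, -43.1 kcal/mol, and the exo meta path, -43.1 kcal/mol, about the same.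

The exo para path also has a barrier of 11.3 kcal/mol in electronic energy above the separated molecules at B3LYP-D3(BJ)/def2-SVP in the gas phase on the exo para path. The exo meta path also comes to a barrier of 12.2 kcal/mol in electronic energy above the separated molecules at B3LYP-D3(BJ)/def2-SVP in the gas phase on the exo meta path. The endo para path also shows a barrier of 12.5 kcal/mol in electronic energy above the separated molecules at B3LYP-D3(BJ)/def2-SVP in the gas phase on the endo para path. The endo meta path also has a barrier of 12.8 kcal/mol in electronic energy above the separated molecules at B3LYP-D3(BJ)/def2-SVP in the gas phase on the endo meta path.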